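`c1ccc(/[CH:4]=[CH:6]/[CH2:9][SiH3:2])nc1`

Si2-C4 forms and Si2-C9 breaks in this step, while C9-C6 rises to a double bond and C6-C4 drops to a single bond, so the silicon atom passes from one end of a three-carbon chain to the other. The reactant is `c1ccc(/[CH:4]=[CH:6]/[CH2:9][SiH3:2])nc1`. Its chain runs from C4 through C6 to C9. C4 and C6 are the alkene carbons, each with one hydrogen, and the drawn geometry of the alkene places the pyridine ring and C9 on opposite sides. C9 is a methylene carbon, bonded to C6 and to silicon. Si2 carries three hydrogens, so C9 is the one carbon on silicon and the silyl group has no other substituent.

The pyridine ring is built from five carbons and one nitrogen. It is attached to the chain through the ring carbon next to the nitrogen, which places the nitrogen two bonds from C4. No formal charge stands on any atom of the molecule.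

The product is `c1ccc([C@H:4]([SiH3:2])[CH:6]=[CH2:9])nc1`, an isomer of the reactant with the same atoms. C4 keeps its hydrogen and the pyridine ring, and now also carries the silyl group, with its three hydrogens on Si2 unchanged. The fourth group on C4 is a vinyl group made of C6 and C9. C4 thus bears four different groups and is a stereocentre, drawn as one enantiomer. C6 keeps its one hydrogen, and C9 keeps its two as the methylene end of a terminal alkene. The pyridine ring is the same in both structures as drawn.

As drawn, this reaction is a 1,3-silyl shift of an allylsilane; a card of that class is counted over 33 such reactions that we have computed ourselves, each with a path that joins its two ends; all of them start from an (E)- or (Z)-3-substituted allylsilane with three hydrogens on silicon, an (E)-3-substituted allyldimethylsilane, or an (E)-crotylsilane with two hydrogens and an aryl or tert-butyl group on silicon; the same holds of this reaction, which is not one of them. Energies are electronic energies at ωB97M-V/def2-TZVP//B3LYP-D3(BJ)/def2-SVP in the gas phase; a barrier counts from the minimum at the reactant end of the path. The card's median barrier, 47.1 kcal/mol, serves as the estimate for this reaction; eight of ten of the card's barriers lie between 45.4 kcal/mol and 49.9 kcal/mol. With each member left out in turn, the median of the others misses its barrier by 1.8 kcal/mol on the mean and comes within two kcal/mol for 76% of them. Computed for this reaction itself, the barrier is 44.5 kcal/mol. This barrier lies under the lower end of the span in which eight of ten of the card's barriers lie. At 2.6 kcal/mol too high, the estimate's miss is larger than the card's mean error of 1.8 kcal/mol. At the saddle point, Si2-C4: between 2.29 Å and 2.40 Å in eight of ten of the card's reactions, 2.36 Å in their median, which is the estimate, 2.36 Å in the calculation, 0.00 Å apart; Si2-C9: between 2.33 Å and 2.49 Å in eight of ten of the card's reactions, 2.37 Å in their median, which is the estimate, 2.41 Å in the calculation, 0.04 Å apart. By how far its bonds have changed, this is a central transition state.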